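`FC(F)[CH2:8][OH:7].Fc1cccc([CH:9]=[O:6])c1`

One group is swapped between these two aldehydes: the 3-fluorophenyl group on C9 of `[O:6]=[CH:9]c1cccc(F)c1` is replaced by the 1,3-dioxolan-2-yl group in `[O:6]=[CH:9]C1OCCO1`. The first is a benzene ring carrying fluorine; the second is a five-membered ring with two oxygens, joined to C9 through the carbon between them. The partner is the same alcohol in both cases, `OCC(F)F`, and the reaction of the 3-fluorophenyl member is drawn as `FC(F)[CH2:8][OH:7].Fc1cccc([CH:9]=[O:6])c1>>FC(F)[CH:8]=[O:7].Fc1cccc([CH2:9][OH:6])c1`.

The alcohol gives up two hydrogens and becomes `[O:7]=[CH:8]C(F)F`; the aldehyde takes them up and becomes `[OH:6][CH2:9]c1cccc(F)c1`, or `[OH:6][CH2:9]C1OCCO1` in the other member. H8-C8 breaks and H8-C9 forms, O7-H7 breaks and H7-O6 forms, while C8-O7 rises to a double bond and C9-O6 drops to a single bond. The swapped group sits on C9, an atom that gains a bond in the reaction.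

What does the swap do to the barrier? Which bonds at the transition state differ between the two members: those to H8, or those to H7? And where does each reaction end?

Throughout, energies are given in electronic energy at ωB97M-V/def2-TZVP//B3LYP-D3(BJ)/def2-SVP in the gas phase and a barrier is counted from the separated molecules, unless something else is named. In the calculation, from the 3-fluorophenyl member to the 1,3-dioxolan-2-yl member the barrier in electronic energy above the separated molecules at ωB97M-V/def2-TZVP//B3LYP-D3(BJ)/def2-SVP in the gas phase goes down by 4.4 kcal/mol, from 34.2 kcal/mol to 29.8 kcal/mol.

Now the transition states, bond by bond. For how far each bond has come, the bond orders are of Wiberg's kind, in the IAO basis, at B3LYP-D3(BJ)/def2-SVP. Placed along the path, the transition state is central in both members.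

Start at C9, where the group sits, with H8 on its way across from C8. The optimised structures have lengths of 1.36 Å for H8-C9 and 1.12 Å for H7-O6 and 1.32 Å for H8-C8 and 1.28 Å for O7-H7 at the transition state of the 3-fluorophenyl member, and lengths of 1.34 Å for H8-C9 and 1.18 Å for H7-O6 and 1.34 Å for H8-C8 and 1.21 Å for O7-H7 at the transition state of the 1,3-dioxolan-2-yl member. Side by side, the two members are about the same in the H8-C9 distance, the H8-C8 distance, the share of its change in bond order that H8-C9 has made and the share of its change in bond order that H8-C8 has made, all at the transition state. Within each member, at the transition state of the 3-fluorophenyl member, H8-C8 and H8-C9 are about equally far along, and H8-C8 and H8-C9 are about equally far along at the transition state of the 1,3-dioxolan-2-yl member.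

Then comes H7, on its way from O7 to O6, the oxygen attached to C9. Taking the breaking bond, O7-H7 at the transition state of the 3-fluorophenyl member, 1.28 Å, is longer than that bond at the transition state of the 1,3-dioxolan-2-yl member, 1.21 Å. For the forming bond, H7-O6 at the transition state of the 3-fluorophenyl member, 1.12 Å, is shorter than that bond at the transition state of the 1,3-dioxolan-2-yl member, 1.18 Å. In terms of bond order, the share of its change in bond order that O7-H7 has made at the transition state of the 3-fluorophenyl member, 60%, is larger than that at the transition state of the 1,3-dioxolan-2-yl member, 53%. The forming partner reads the same way round: the share of its change in bond order that H7-O6 has made at the transition state of the 1,3-dioxolan-2-yl member, 54%, is smaller than that at the transition state of the 3-fluorophenyl member, 60%. Within each member, at the transition state of the 3-fluorophenyl member, H7-O6 and O7-H7 are about equally far along, and H7-O6 and O7-H7 are about equally far along at the transition state of the 1,3-dioxolan-2-yl member.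

As for where each reaction ends, the reaction energy in electronic energy between the separate, relaxed molecules of the two sides at ωB97M-V/def2-TZVP//B3LYP-D3(BJ)/def2-SVP in the gas phase for the 1,3-dioxolan-2-yl member, 1.7 kcal/mol, is lower than that for the 3-fluorophenyl member, 10.7 kcal/mol.

And does the O7-H7 distance at the transition state go along with the barrier here?

In this pair the lower barrier in electronic energy above the separated molecules at ωB97M-V/def2-TZVP//B3LYP-D3(BJ)/def2-SVP in the gas phase goes with the shorter O7-H7 distance at the transition state.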